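I begin with what the forecaster saw, the bare structures: `[O-:5][c:6]1c(cc(cc1C(=O)c1n(c(Br)c(c1Br)Br)C)F)F.[CH2:9](C=C)[Br:4]>>Brc1n(c(c(Br)c1Br)C(c1[c:6](c(cc(c1)F)F)[O:5][CH2:9]C=C)=O)C.[Br-:4]`. The forecaster thought at once of O5 attacking C9 from the back side, with bromide leaving. The change drawn is a halide displacement at carbon by an aryloxide.

I read the drawing next. O5 stands on C6 of the ring with two fluorines and bears the formal negative charge. A ketone carbonyl joins that ring to a pyrrole ring with three bromines and a methyl group on nitrogen. C9 is the methylene carbon of the allyl bromide, next to its vinyl group, and it bears Br4. So O5-C9 forms and C9-Br4 breaks. C6-O5 is drawn as a single bond on both sides.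

Now the forecaster's reasoning, step by step. It judged the oxygen a poor nucleophile for an oxyanion. It reasoned that the charge was spread into the ring and onto the ketone carbonyl. It thought the fluorines and the acyl group would stabilise that charge further. It judged C9 a favourable electrophile, being primary and beside a vinyl group. It judged bromide a good leaving group. The forecaster reasoned that a delocalised phenoxide must first concentrate charge on oxygen. It expected a barrier above what a hard, localised alkoxide would face. It pictured C9-Br4 as stretched at the saddle point. It pictured O5-C9 there as well beyond its final length.

I want the energy now. The scale is gas-phase electronic energy, from the two partners' complex, where nothing else is named. Both energies and geometries were taken from a neural network potential, OrbMol v2.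

How high is the climb? The calculation shows a 15.9 kcal/mol barrier. The blind guess of 13.0 kcal/mol for the barrier lies 2.9 kcal/mol under the calculated value. The barrier is that of a single starting conformer.

I commit to that and move on to the bonds. Wiberg bond orders and charges are those of GFN2-xTB. I read C9-Br4 with a bond order of 0.47 at the saddle, O5-C9 with a bond order of 0.29 and C6-O5 with a bond order of 1.35.

Now the distances, one bond at a time. I take the breaking bond to bromide. Here I set a C9-Br4 distance of 1.97 Å at the path's reactant end beside C9-Br4 measuring 2.52 Å at the saddle. The forecast of 2.33 Å for C9-Br4 is 0.19 Å shorter than the calculated value.

One distance remains, the new bond on oxygen. I put an O5-C9 distance of 1.45 Å at the product end of the path next to an O5-C9 distance of 2.01 Å in the transition structure. The forecast of 2.02 Å for O5-C9 is 0.01 Å longer than the calculated value. The potential aims to copy ωB97M-V/def2-TZVPD.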